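Which bonds change, and between which labelled atoms, in the step `CC(C)(C)O[C:4]1=[CH:6][C@H:2](C)[N:1]=[N:3][CH2:8]1>>CC(C)(C)O[C:4](/[CH:6]=[CH:2]/C)=[CH2:8].[N:3]#[N:1]`? The step drawn here, read from left to right, is a retro-Diels-Alder loss of dinitrogen from a 3,6-dihydropyridazine to a diene. A tert-butoxy group sits on C4 through its oxygen, and a methyl group and one hydrogen sit on C2, a stereocentre as drawn. C8, the neighbour of N3, is a methylene carbon, and C6, the link between C4 and C2, bears one hydrogen. The reactant is a six-membered ring with two neighbouring nitrogens joined by a double bond. The C2-N1 bond breaks and the C8-N3 bond breaks; these two bonds tie the nitrogens to carbon in the ring. Two molecules stand on the product side. One is dinitrogen, in which N3-N1, a double bond in the ring, is a triple bond. The other is an open-chain diene with its four chain carbons in the row C8, C4, C6, C2. C2-C6 rises to a double bond, drawn trans, with the methyl group at one end and C4 at the other. C4-C8 rises to a double bond, with C8 as the methylene end of the diene. C6-C4 drops to a single bond, the link between the two new double bonds. A reaction energy is the difference between the separate, relaxed molecules of the two sides; only the level of the energy changes: the geometries are those of B3LYP-D3(BJ)/def2-SVP; all energies are electronic energies in the gas phase. This step's reaction energy is -33.2 kcal/mol at B3LYP-D3(BJ)/def2-SVP and -37.8 kcal/mol at ωB97M-V/def2-TZVP, a shift of -4.6 kcal/mol. For this class (345 counted steps), the median shift is -5.0 kcal/mol and eight of ten fall between -6.5 kcal/mol and -3.4 kcal/mol; this step is among those counted and lies inside that span. Given a further step of the class, take 5.0 kcal/mol off the value at B3LYP-D3(BJ)/def2-SVP, and the result estimates its reaction energy at ωB97M-V/def2-TZVP, with a margin of 1.6 kcal/mol, that span's farthest reach from its median; it is the shift's spread that the margin measures: how near either level comes to the true value is another matter. Applied to this step, the rule turns -33.2 kcal/mol into -38.2 kcal/mol (less 5.0 kcal/mol); at ωB97M-V/def2-TZVP the calculation gives -37.8 kcal/mol; 0.4 kcal/mol apart, inside the margin.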